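How high is the barrier of the step `c1(C(F)(F)F)c(C(N(C[CH:7]=[CH2:3])c2c(sc[c:5]2)CC)=O)cn(n1)C>>FC(c1nn(cc1C(=O)N1c2c(sc[c:5]2[C@@H:7](C1)[CH2:3])CC)C)(F)F`, and how far apart do its reacting carbons stand at the saddle point?

In kind, the step is a five-membered ring closure by an aryl radical onto an allyl group.

In the reactant, C5 is the carbon of the thiophene ring that carries the open valence, and it stands next to the ring carbon bearing the nitrogen. That nitrogen also carries the allyl group and an amide carbonyl attached to a pyrazole ring with a trifluoromethyl group. An ethyl group sits on the thiophene carbon on the other side of the nitrogen-bearing carbon.

One bond forms, C7-C5, at the inner carbon of the allyl double bond, and nothing breaks. C3-C7 drops to a single bond, and in the product C3 is a methylene end with the open valence.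

How far has C7-C5 closed at the transition state, and what has become of C3-C7 there? The allyl group of the reactant has C3-C7 of length 1.32 Å at the reactant end. The computation yields C7-C5 measuring 2.27 Å at the transition state, next to C3-C7 measuring 1.35 Å at the saddle point. The new ring has a C7-C5 length of 1.51 Å in the path's last minimum, next to C3-C7 measuring 1.48 Å at the path's product end.

How high is the climb, and where does the step finish? For the energies, barriers count from the reactant-side minimum, as gas-phase electronic energy. OrbMol v2 (a neural network potential) gave the coordinates and energies. The step has a 3.8 kcal/mol barrier. Its energy balance is a reaction energy of -32.7 kcal/mol from one end of the path to the other. A single starting conformer stands behind the barrier. The potential was built to copy ωB97M-V in def2-TZVPD.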